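`CC(C)(C)[S:7][O:2][CH2:6][C:5]#[C:4]C(F)(F)F`

Look with me at the ring of five atoms at the saddle point of this step, S7, O2, C6, C5 and C4, and keep the whole reaction in front of you: `CC(C)(C)[S:7][O:2][CH2:6][C:5]#[C:4]C(F)(F)F>>CC(C)(C)[S@@:7](=[O:2])[C:4](C(F)(F)F)=[C:5]=[CH2:6]`. What can you read off the two sides? On the left, S7 is singly bonded to O2, O2 is bonded to the methylene carbon C6, and C6 is joined to C5, one end of a triple bond whose other end, C4, bears the trifluoromethyl group. On the right, C4-S7 is a new bond and C6-O2 is lost. O2-S7 rises to a double bond, and so does C5-C6. C4-C5, triple on the left, is drawn double on the right.

As drawn, from left to right, this step is a [2,3]-sigmatropic rearrangement of a propargylic sulfenate to an allenyl sulfoxide.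

The saddle point and the minima on both sides were optimised at B3LYP-D3(BJ)/def2-SVP, and every other level you will meet here is a single point on those geometries. So what do you want to ask? How high is the barrier, on which side of zero does the reaction energy lie, and how far do both numbers differ from level to level?

Unless something else is named, an energy here is an electronic energy at B3LYP-D3(BJ)/def2-SVP in the gas phase and a barrier is counted from the reactant at its lowest located minimum. The climb to the saddle point comes out as a barrier that comes to 15.4 kcal/mol in electronic energy above the reactant at its lowest located minimum at B3LYP-D3(BJ)/def2-SVP in the gas phase. Between the two ends of the step, the calculation has a reaction energy that comes to 0.6 kcal/mol in electronic energy between the reactant and the product, each at its lowest located minimum at B3LYP-D3(BJ)/def2-SVP in the gas phase.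

Now the geometries stay as they are and the level changes. You begin with two levels that share one basis set. The first brings a barrier that comes to 16.7 kcal/mol in electronic energy above the reactant at its lowest located minimum at B3LYP/6-31G(d)//B3LYP-D3(BJ)/def2-SVP in the gas phase. What is the shift? With B3LYP-D3(BJ)/def2-SVP as the reference, B3LYP/6-31G(d)//B3LYP-D3(BJ)/def2-SVP gives a barrier, counted from the reactant at its lowest located minimum, that is 1.3 kcal/mol higher, in electronic energy in the gas phase. For the two ends, this level has a reaction energy that comes to 0.8 kcal/mol in electronic energy between the reactant and the product, each at its lowest located minimum at B3LYP/6-31G(d)//B3LYP-D3(BJ)/def2-SVP in the gas phase.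

The second keeps that basis set and carries the dispersion term in its name. Here you find a barrier that comes to 12.9 kcal/mol in electronic energy above the reactant at its lowest located minimum at B3LYP-D3(BJ)/6-31G(d)//B3LYP-D3(BJ)/def2-SVP in the gas phase. With B3LYP-D3(BJ)/def2-SVP as the reference, B3LYP-D3(BJ)/6-31G(d)//B3LYP-D3(BJ)/def2-SVP gives a barrier, counted from the reactant at its lowest located minimum, that is 2.5 kcal/mol lower, in electronic energy in the gas phase. The ends of the step stand apart by a reaction energy that comes to -2.3 kcal/mol in electronic energy between the reactant and the product, each at its lowest located minimum at B3LYP-D3(BJ)/6-31G(d)//B3LYP-D3(BJ)/def2-SVP in the gas phase.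

What about a change of basis set alone, starting from the geometry's own level? The calculation yields a barrier that comes to 10.9 kcal/mol in electronic energy above the reactant at its lowest located minimum at B3LYP-D3(BJ)/def2-TZVP//B3LYP-D3(BJ)/def2-SVP in the gas phase. With B3LYP-D3(BJ)/def2-SVP as the reference, B3LYP-D3(BJ)/def2-TZVP//B3LYP-D3(BJ)/def2-SVP gives a barrier, counted from the reactant at its lowest located minimum, that is 4.5 kcal/mol lower, in electronic energy in the gas phase. The reaction side of that level is a reaction energy that comes to -9.7 kcal/mol in electronic energy between the reactant and the product, each at its lowest located minimum at B3LYP-D3(BJ)/def2-TZVP//B3LYP-D3(BJ)/def2-SVP in the gas phase.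

Two other functionals remain, and you take them one at a time. The first gives a barrier that comes to 18.7 kcal/mol in electronic energy above the reactant at its lowest located minimum at M06-2X/6-31G(d)//B3LYP-D3(BJ)/def2-SVP in the gas phase. With B3LYP-D3(BJ)/def2-SVP as the reference, M06-2X/6-31G(d)//B3LYP-D3(BJ)/def2-SVP gives a barrier, counted from the reactant at its lowest located minimum, that is 3.3 kcal/mol higher, in electronic energy in the gas phase. With it comes a reaction energy that comes to 3.5 kcal/mol in electronic energy between the reactant and the product, each at its lowest located minimum at M06-2X/6-31G(d)//B3LYP-D3(BJ)/def2-SVP in the gas phase.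

The second gives a barrier that comes to 18.7 kcal/mol in electronic energy above the reactant at its lowest located minimum at ωB97X-D/def2-SVP//B3LYP-D3(BJ)/def2-SVP in the gas phase. Beside it stands a reaction energy that comes to 3.0 kcal/mol in electronic energy between the reactant and the product, each at its lowest located minimum at ωB97X-D/def2-SVP//B3LYP-D3(BJ)/def2-SVP in the gas phase. And its shift? With B3LYP-D3(BJ)/def2-SVP as the reference, ωB97X-D/def2-SVP//B3LYP-D3(BJ)/def2-SVP gives a barrier, counted from the reactant at its lowest located minimum, that is 3.3 kcal/mol higher, in electronic energy in the gas phase.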